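The reaction `O=[c:7]1[o:1][n:6][c:2](-[c:3]2ccc(Br)o2)[o:8]1>>O=[C:7]=[O:1].Brc1cc[c:3]([N:6]=[C:2]=[O:8])o1` starts from a five-membered ring in which C7 carries the exocyclic oxygen and stands between the ring oxygens O1 and O8. N6 is bonded to O1 and to C2. C2 also carries a furan ring through C3, and bromine stands on the other carbon next to the furan oxygen. C3-N6 forms, while C3-C2, N6-O1 and C7-O8 break. C7 and O1 leave with the exocyclic oxygen as carbon dioxide, and N6, C2 and O8 stay on C3 as the isocyanate group.

As drawn, from left to right, this step is a loss of carbon dioxide from a dioxazolone to an isocyanate (the Lossen type).

The forecaster pictured one organised transition state in which the furan ring would migrate from C2 to N6 as the five-membered ring opens. It reasoned that this bridging of C2 and N6 by the migrating carbon would be costly. The forecaster expected the furan ring to help the migration a little, but it judged that the price of the synchronous ring rupture should dominate. The forecaster expected the reaction to run downhill, since two stable cumulenes should replace a weakly bonded heterocycle.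

As a convention for what follows, unless something else is named, barriers are counted from the reactant at its lowest located minimum and given in electronic energy, in the gas phase, at ωB97M-V/def2-TZVP//B3LYP-D3(BJ)/def2-SVP. The calculation finds a 43.4 kcal/mol barrier at ωB97M-V/def2-TZVP//B3LYP-D3(BJ)/def2-SVP in the gas phase, in electronic energy, above the reactant at its lowest located minimum. On the height of this saddle point, the blind forecast of 36.0 kcal/mol for the barrier in electronic energy above the reactant at its lowest located minimum at ωB97M-V/def2-TZVP//B3LYP-D3(BJ)/def2-SVP in the gas phase came out 7.4 kcal/mol too low.

Next along the ladder of energies comes a 40.4 kcal/mol barrier at ωB97M-V/def2-TZVP//B3LYP-D3(BJ)/def2-SVP in the gas phase, in electronic energy with zero-point energy, above the reactant at its lowest located minimum. The following rung carries a 41.1 kcal/mol barrier at ωB97M-V/def2-TZVP//B3LYP-D3(BJ)/def2-SVP in the gas phase, in enthalpy, above the reactant at its lowest located minimum. The free energy of activation is the difference in Gibbs free energy between the transition state and the reactant, the quantity that enters the rate of the step. The first value of this kind is a 39.5 kcal/mol barrier at ωB97M-V/def2-TZVP//B3LYP-D3(BJ)/def2-SVP in the gas phase, in free energy (harmonic, 1 atm), above the reactant at its lowest located minimum. A change of standard state gives a 39.5 kcal/mol barrier at ωB97M-V/def2-TZVP//B3LYP-D3(BJ)/def2-SVP in the gas phase, in free energy (harmonic, 1 M), above the reactant at its lowest located minimum. The treatment of the soft vibrations brings a 39.7 kcal/mol barrier at ωB97M-V/def2-TZVP//B3LYP-D3(BJ)/def2-SVP in the gas phase, in free energy (low modes after Grimme, 1 atm), above the reactant at its lowest located minimum. With the standard state changed once more, the saddle point shows a 39.7 kcal/mol barrier at ωB97M-V/def2-TZVP//B3LYP-D3(BJ)/def2-SVP in the gas phase, in free energy (low modes after Grimme, 1 M), above the reactant at its lowest located minimum.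

The path ends with a -43.9 kcal/mol reaction energy at ωB97M-V/def2-TZVP//B3LYP-D3(BJ)/def2-SVP in the gas phase, in electronic energy, between the minima at the two ends of the path. The same two ends also carry a -48.8 kcal/mol reaction energy at B3LYP-D3(BJ)/def2-SVP in the gas phase, in electronic energy, between the minima at the two ends of the path. The two products apart show a -40.6 kcal/mol reaction energy at ωB97M-V/def2-TZVP//B3LYP-D3(BJ)/def2-SVP in the gas phase, in electronic energy, between the separate, relaxed molecules of the two sides. For the energy of the whole step, the blind forecast of -58.0 kcal/mol for the reaction energy in electronic energy between the separate, relaxed molecules of the two sides at ωB97M-V/def2-TZVP//B3LYP-D3(BJ)/def2-SVP in the gas phase came out 17.4 kcal/mol too low.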